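`C/[CH:2]=[N:7]/[O:8][CH2:1]C`

Note to self, start at the reacting atoms as drawn: C1 is the methylene end of an ethyl group, so it bears a methyl group and two hydrogens, and it hangs on O8; on the other side of O8 sits N7, and N7 carries a double bond to C2, a carbon with a methyl group and one hydrogen: `C/[CH:2]=[N:7]/[O:8][CH2:1]C>>C/[CH:2]=[N+:7](/[O-:8])[CH2:1]C`. What changes in this step is this: a carbon-nitrogen bond forms and a carbon-oxygen bond breaks; the class of this step holds steps that start from one molecule, taken from two public data sets and computed anew, that share one pattern of such changes with it. For the class it counts which bonds change and which of them share an atom, nothing else in the molecule; no member has more than 10 non-hydrogen atoms. The reactant is the ethyl oxime ether of acetaldehyde, a neutral molecule with no formal charge on any atom. C1 is a primary carbon: beyond O8, its one heavy neighbour is the methyl group. N7 has just two neighbours, C2 and O8, and bears no alkyl group. The atoms N7, O8 and C1 stand in a row with O8 in the middle, so the carbon that leaves O8 lands on the next atom along the chain. C1-O8 breaks and C1-N7 forms in the same step, and C1 is the atom these two bonds share. The product is an isomer of the reactant, a nitrone: N7 now bears C1 as well as C2 and O8, with a formal plus charge, and O8, bonded to N7 alone, has a formal minus charge. Both barriers are electronic energies in the gas phase, counted from the minimum at the reactant end of the path, on geometries from B3LYP-D3(BJ)/def2-SVP. -2.6 kcal/mol: by so much this step's barrier moves from M06-2X/def2-TZVP, 78.3 kcal/mol, to ωB97M-V/def2-TZVP, 75.7 kcal/mol. The class's own record, 120 steps computed alike: a median move of -2.3 kcal/mol, eight of ten from -3.1 kcal/mol to -0.2 kcal/mol: this step lies inside that span. For a next step of this class computed alike, add the class's median to its barrier at M06-2X/def2-TZVP and allow 2.1 kcal/mol either way for the barrier at ωB97M-V/def2-TZVP: of the steps counted, eight of ten or more bear that out. With nothing added this step's barriers at M06-2X/def2-TZVP and at ωB97M-V/def2-TZVP lie 2.6 kcal/mol apart; once the median is added the distance is 0.3 kcal/mol (the sum: 76.0 kcal/mol): within the allowance. The 120 steps counted include this step.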